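Note to self: start from what sits on the reacting atoms, and leave the energies until the drawing is clear. The left-hand molecule is `O=C1CC[N+:7](=[CH2:9])[N-:5]1`. C9 there is a plain methylene end, carrying two hydrogens and nothing else, and it is drawn doubly bonded to N7. N7 holds the formal plus charge. Its neighbour N5 holds the formal minus charge and is bonded to a carbonyl carbon. The ring of this molecule has five members: two nitrogens, two methylene groups and the carbonyl carbon. The other molecule is `CCC(=O)/[CH:4]=[CH:8]\C`. C4 carries the propanoyl group, C8 carries a methyl group, each has one hydrogen, and C4-C8 is drawn as a double bond.

The whole step as drawn is `O=C1CC[N+:7](=[CH2:9])[N-:5]1.CCC(=O)/[CH:4]=[CH:8]\C>>CCC(=O)[C@H:4]1[CH2:9][N:7]2CCC(=O)[N:5]2[C@H:8]1C`. Reading across the arrow, C9-C4 forms and N5-C8 forms. C9-N7 drops to a single bond, and C4-C8 drops to a single bond. In the drawn product, C9 is bonded to N7 and C4, while C8 is bonded to N5 and C4. The propanoyl group stays on C4 and the methyl group stays on C8. The product has two five-membered rings sharing one nitrogen-nitrogen bond, and its configuration is drawn at C4 and at C8.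

The step drawn here, read from left to right, is a 1,3-dipolar cycloaddition of an azomethine imine to an alkene.

The transition state of this path is endo, with the propanoyl carbonyl group s-cis to the C4-C8 double bond. The drawing leaves the energies and the course of the bond changes open, so on to the path. Unless something else is named, an energy here is an electronic energy at B3LYP-D3(BJ)/def2-SVP in the gas phase and a barrier is counted from the complex of the two partners. The bond orders are of Wiberg's kind, in the IAO basis.

Look at C9-C4 and N5-C8: the point at 3% of the stretch of the path in which the bonds change has an electronic energy at B3LYP-D3(BJ)/def2-SVP in the gas phase of 3.0 kcal/mol above the complex of the two partners, with 2.80 Å for C9-C4 (bond order 0.05), 2.61 Å for N5-C8 (0.07).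

Where does the transition state lie? The transition state is reached at 50% of the stretch of the path in which the bonds change.

How high is the climb to it? The climb comes out as a 12.0 kcal/mol barrier above the complex of the two partners, in electronic energy at B3LYP-D3(BJ)/def2-SVP in the gas phase, beside a 14.8 kcal/mol barrier above the complex of the two partners, in electronic energy at ωB97M-V/def2-TZVP//B3LYP-D3(BJ)/def2-SVP in the gas phase.

How far have the bond changes come at that saddle point? Judged by how far the bond changes have come at the transition state, 39% on average (under 40% early, over 60% late), the transition state is early; the per cent of the stretch says where it lies on the way, which is another measure.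

Do C9-C4 and N5-C8 change together, or one after the other? Along the path N5-C8 and C9-C4 change together. Along the path the bonds change in one stage.

Turn again to C9-C4 and N5-C8: the point at 98% of the stretch of the path in which the bonds change has an electronic energy at B3LYP-D3(BJ)/def2-SVP in the gas phase of 16.5 kcal/mol below the complex of the two partners, with 1.59 Å for C9-C4 (bond order 0.93), 1.53 Å for N5-C8 (0.92).

Even so, the path goes on beyond the point at 98% of that stretch: the energy there is still 10.5 kcal/mol above the minimum at the product end of the path. The calculation gives a -27.0 kcal/mol reaction energy between the minima at the two ends of the path, in electronic energy at B3LYP-D3(BJ)/def2-SVP in the gas phase.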